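The groups on and next to the reacting atoms can be read directly from the drawing: `C[Se@@:4](=[O:7])[CH2:3][CH2:5]C(F)(F)C(F)(F)F>>C[Se:4][OH:7].FC(F)(F)C(F)(F)[CH:5]=[CH2:3]`. The step drawn here, read from left to right, is a selenoxide syn elimination. In the reactant, the selenium atom Se4 carries three groups: a methyl group, the oxygen O7 drawn with a double bond, and the methylene carbon C3. No formal charge is drawn on Se4 or O7, and the drawing gives Se4 a defined configuration. C3 bears two hydrogens and is joined to C5, a second methylene carbon. C5 bears H5, one further hydrogen and a pentafluoroethyl group. The carbon of that group attached to C5 carries two fluorine atoms, and its end carbon carries three. Neither reacting carbon bears fluorine as drawn.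

One molecule stands on the left of the arrow and two on the right. Across the step, the bond H5-O7 forms, whereas H5-C5 and C3-Se4 break. C5-C3 rises to a double bond, and Se4-O7 drops to a single bond. The methyl group stays on Se4, and the pentafluoroethyl group stays on C5. At the saddle point, H5, O7, Se4, C3 and C5 form a ring of five atoms. One product is a terminal alkene, with a new double bond between the methylene end C3 and C5, which now bears one hydrogen and the pentafluoroethyl group. In the other product, Se4 has two neighbours, the methyl group and O7, and O7 now bears the former H5.

Electronic energies in the gas phase, barriers from the reactant at its lowest located minimum; both levels on geometries from B3LYP-D3(BJ)/def2-SVP. The barrier of this step: 17.9 kcal/mol at B3LYP/def2-SVP; 17.4 kcal/mol at B3LYP-D3(BJ)/def2-SVP; the move, -0.5 kcal/mol. In its class, 35 steps computed alike, the same change comes to +0.6 kcal/mol in the median and to between -0.1 kcal/mol and +0.9 kcal/mol in eight of ten: this step lies under the lower end of that span. The barrier at B3LYP/def2-SVP with the class's median added came within 0.7 kcal/mol of the barrier at B3LYP-D3(BJ)/def2-SVP in eight of ten or more of these steps: allow for as much on a next step of the class. This step's own sum, 18.5 kcal/mol, misses its barrier at B3LYP-D3(BJ)/def2-SVP by 1.1 kcal/mol: more than the allowance; with nothing added the two barriers lie 0.5 kcal/mol apart; this step is itself among the 35 steps counted.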